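The diene `[CH2:3]=[CH:2][C:9](=[CH2:6])Br` carries a bromine on C9, an inner carbon, while its two ends, C3 and C6, are unsubstituted methylene carbons. The quinone `O=C1C=CC(=O)[C:5](F)=[CH:8]1` reacts through C5 and C8. C5 bears a fluorine and sits next to one carbonyl group, and C8 bears a hydrogen and sits next to the other. In the labelled reaction `Br[C:9]([CH:2]=[CH2:3])=[CH2:6].O=C1C=CC(=O)[CH:8]=[C:5]1F>>O=C1C=CC(=O)[C@H:8]2[CH2:6][C:9](Br)=[CH:2][CH2:3][C@@:5]12F` the bonds C3-C5 and C6-C8 form, C2-C9 rises to a double bond, C2-C3, C6-C9 and C5-C8 drop to single bonds, and the product `O=C1C=CC(=O)[C@:5]2(F)[CH2:3][CH:2]=[C:9](Br)[CH2:6][C@H:8]12` holds a new cyclohexene ring joined to the quinone ring along C5-C8. The reacting atoms make a ring of six atoms at the endo transition state.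

The forecaster reasoned that the two carbonyl groups and the fluorine should make the quinone double bond a willing partner. It thought that the bromine would leave the diene roughly neutral, so that the climb should be an easy one. For the reaction energy the forecaster argued that the gain would come from trading two pi bonds for two sigma bonds, and that the substituted fluorine-bearing centre should trim this gain.

A convention is needed at this point: barriers are counted from the separated molecules; unless something else is named they are given in electronic energy, in the gas phase, at ωB97M-V/def2-TZVP//B3LYP-D3(BJ)/def2-SVP. For the saddle point the calculation gives a 15.7 kcal/mol barrier in electronic energy above the separated molecules at ωB97M-V/def2-TZVP//B3LYP-D3(BJ)/def2-SVP in the gas phase. On the height of the climb, the blind forecast of 15.0 kcal/mol for the barrier in electronic energy above the separated molecules at ωB97M-V/def2-TZVP//B3LYP-D3(BJ)/def2-SVP in the gas phase was 0.7 kcal/mol too low, which counts as a hit. The two sides of the step are separated by a -46.8 kcal/mol reaction energy in electronic energy between the separate, relaxed molecules of the two sides at ωB97M-V/def2-TZVP//B3LYP-D3(BJ)/def2-SVP in the gas phase. The blind forecast of -28.0 kcal/mol for the reaction energy in electronic energy between the separate, relaxed molecules of the two sides at ωB97M-V/def2-TZVP//B3LYP-D3(BJ)/def2-SVP in the gas phase was 18.8 kcal/mol too high.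

The same saddle point can be quoted in other kinds of energy. Zero-point energy is the vibrational energy that a molecule keeps even in its lowest vibrational state. With it the result is a 17.0 kcal/mol barrier in electronic energy with zero-point energy above the separated molecules at ωB97M-V/def2-TZVP//B3LYP-D3(BJ)/def2-SVP in the gas phase. Next comes a 16.4 kcal/mol barrier in enthalpy above the separated molecules at ωB97M-V/def2-TZVP//B3LYP-D3(BJ)/def2-SVP in the gas phase. The free energy brings a 30.9 kcal/mol barrier in free energy (harmonic, 1 atm) above the separated molecules at ωB97M-V/def2-TZVP//B3LYP-D3(BJ)/def2-SVP in the gas phase. Treating the low modes differently yields a 31.5 kcal/mol barrier in free energy (low modes after Grimme, 1 atm) above the separated molecules at ωB97M-V/def2-TZVP//B3LYP-D3(BJ)/def2-SVP in the gas phase. A change of standard state leaves a 29.0 kcal/mol barrier in free energy (harmonic, 1 M) above the separated molecules at ωB97M-V/def2-TZVP//B3LYP-D3(BJ)/def2-SVP in the gas phase, or a 29.6 kcal/mol barrier in free energy (low modes after Grimme, 1 M) above the separated molecules at ωB97M-V/def2-TZVP//B3LYP-D3(BJ)/def2-SVP in the gas phase.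

The level of theory can be varied on fixed geometries: the barrier in electronic energy above the separated molecules in the gas phase, always with the saddle point and the minima on both sides as optimised at B3LYP-D3(BJ)/def2-SVP, comes to 8.5 kcal/mol at B3LYP-D3(BJ)/def2-SVP, 21.3 kcal/mol at B3LYP/6-31G(d), 11.6 kcal/mol at M06-2X/6-31G(d) and 15.7 kcal/mol at ωB97M-V/def2-TZVP. Against the geometry's own level, going from B3LYP-D3(BJ)/def2-SVP to B3LYP/6-31G(d)//B3LYP-D3(BJ)/def2-SVP, in electronic energy in the gas phase, raises the barrier, counted from the separated molecules, by 12.7 kcal/mol. Likewise, going from B3LYP-D3(BJ)/def2-SVP to M06-2X/6-31G(d)//B3LYP-D3(BJ)/def2-SVP, in electronic energy in the gas phase, raises the barrier, counted from the separated molecules, by 3.0 kcal/mol.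

The continuum models come at the end. Going from the gas phase to a conductor-like polarizable continuum model of toluene at B3LYP-D3(BJ)/def2-SVP, in electronic energy, moves the barrier, counted from the separated molecules, by 0.5 kcal/mol, which counts as about the same. Going from the gas phase to the SMD (solvation model based on density) continuum model of toluene at B3LYP-D3(BJ)/def2-SVP, in electronic energy, moves the barrier, counted from the separated molecules, by 0.1 kcal/mol, which counts as about the same. For acetonitrile, going from the gas phase to the SMD (solvation model based on density) continuum model of acetonitrile at B3LYP-D3(BJ)/def2-SVP, in electronic energy, lowers the barrier, counted from the separated molecules, by 1.1 kcal/mol.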